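What happens to the bonds in the step `Cl[C:3]#[N+:7][O-:8].C1CC[C:2](=[S:9])CC1>>Cl[C:3]1=[N:7][O:8][C:2]2(CCCCC2)[S:9]1`, and how high is its barrier?

The ring in which the bonds change has five atoms: C3, N7, O8, C2 and S9. As drawn, from left to right, this step is a 1,3-dipolar cycloaddition of a nitrile oxide to a thiocarbonyl group. Partner A is `[O-:8][N+:7]#[C:3]Cl`, which bears C3, N7 and O8, and partner B is `[S:9]=[C:2]1CCCCC1`, which bears C2 and S9.

In partner A, a chlorine stands on C3, C3 is drawn with a triple bond to N7, and N7 carries O8, which bears the formal negative charge. In partner B, C2 is a member of a six-membered carbon ring and is drawn with a double bond to S9. Two bonds form, C3-S9 and O8-C2, and no bond is drawn as breaking. C3-N7 is drawn double in the product, and S9-C2 drops to a single bond. C2 ends up as the atom shared by the new ring and the six-membered ring.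

How far has each new bond come at the transition state, and where does that point lie between the reactants and the product? For these questions, the charges are IAO charges and the bond orders are of Wiberg's kind, in the IAO basis, at B3LYP-D3(BJ)/def2-SVP. The optimised structure has 2.55 Å for C3-S9 and 2.44 Å for O8-C2 at the transition state, against a C3-S9 distance of 1.77 Å at the product end of the path and an O8-C2 distance of 1.44 Å. The bond order of C3-S9 at the transition state, 0.20, and that of O8-C2, 0.16, are about the same. The two forming bonds have made 18% of their change in bond order on average at the transition state. Among the bonds already present, the structure carries a bond order of 2.12 for C3-N7, a bond order of 1.64 for S9-C2 and a bond order of 1.41 for O8-N7. The transition state is early. The path has a single stage, with a synchronicity of 0.93 at the transition state.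

Which partner gives electrons to the other? The calculation finds a net charge of 0.01 e on partner A at the transition state and a net charge of -0.01 e on partner B at the transition state. And the frontier orbitals? The gap from the HOMO of partner A to the LUMO of partner B at B3LYP-D3(BJ)/def2-SVP, 5.4 eV, and the gap from the HOMO of partner B to the LUMO of partner A at B3LYP-D3(BJ)/def2-SVP, 5.2 eV, are about the same.

For the energies, here the level is ωB97M-V/def2-TZVP//B3LYP-D3(BJ)/def2-SVP in the gas phase, energies are told in electronic energy and a barrier is measured from the separated molecules, save where something else is named. What does it cost to bend each partner into its shape at the saddle point? The electronic distortion energy of partner A at B3LYP-D3(BJ)/def2-SVP in the gas phase, 8.3 kcal/mol, is larger than that of partner B, 1.9 kcal/mol. The two bent partners then meet with an electronic interaction energy of -12.4 kcal/mol between the two distorted partners at the transition state at B3LYP-D3(BJ)/def2-SVP in the gas phase.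

How high is the climb? The calculation gives a 1.8 kcal/mol barrier at ωB97M-V/def2-TZVP//B3LYP-D3(BJ)/def2-SVP in the gas phase, in electronic energy, above the separated molecules. A second figure for the same saddle point is a 7.3 kcal/mol barrier at ωB97M-V/def2-TZVP//B3LYP-D3(BJ)/def2-SVP in the gas phase, in electronic energy, above the complex of the two partners.

Where does the step end? It ends in `ClC1=NOC2(CCCCC2)S1`, with a -58.3 kcal/mol reaction energy at ωB97M-V/def2-TZVP//B3LYP-D3(BJ)/def2-SVP in the gas phase, in electronic energy, between the separate, relaxed molecules of the two sides.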